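The question is how high the barrier of the step `c1(sccc1-n1cccc1)[CH:6]=[O:3].[N:7]1(/[CH:5]=[CH:9]/C)CCC[C@H]1[C:8]([OH:10])=O>>C1C/[N+:7]([C@@H](C1)[C:8]([O-:10])=O)=[CH:5]\[C@@H:9](C)[C@H:6]([OH:3])c1sccc1-n1cccc1` stands and how long the changing bonds are at its transition state. As drawn, the step is an addition of a proline enamine to an aldehyde. The forecaster could see the structures and the bonds that change. It could see no number of the calculation.

In the substrate, C6 carries O3 and sits on the thiophene ring, beside the ring carbon that bears the pyrrole nitrogen. In the propanal proline enamine, C9 carries the methyl group and is double-bonded to C5, and C5 is bonded to the ring nitrogen N7. The acid group on that ring holds C8, and its O10 bears H10. C6-C9 and O3-H10 form, and H10-O10 breaks. C5-C9 becomes single, N7-C5 becomes double, and O3-C6 becomes single. In the product, N7 bears a positive formal charge and O10 a negative one.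

The forecaster pictured one cyclic arrangement with C9 attacking C6 and the acid handing H10 to O3. It reasoned that the gas phase would offer nothing to stabilise the separated charges of the product. It expected the step to be uphill or nearly so, with a late transition state. The forecaster expected the thiophene ring to make the aldehyde somewhat less electrophilic. The methyl group on C9 should add a modest cost. The forecaster judged the enamine a strong donor. It assumed efficient activation of the aldehyde by the acid. Entropy should add only a little to the barrier. For the carbon-carbon bond, the forecaster expected a partial bond, fairly advanced. It reasoned that O3 should become strongly basic as the new bond formed. It expected the proton to be roughly shared and somewhat closer to O3. H10-O10 should be stretched beyond a normal hydroxyl length.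

OrbMol v2 (a neural network potential) produced the energies and structures. Values are gas-phase free energy (low modes treated after Grimme, at 298 K and 1 atm), measured from the two partners' complex. For the step as a whole, the calculation finds a reaction energy of 7.0 kcal/mol from one end of the path to the other. The climb to the saddle point comes out as a barrier of 16.4 kcal/mol. The blind guess of 15.0 kcal/mol for the barrier ended up 1.4 kcal/mol too low. Just one starting arrangement and conformer of the partners was followed.

Now the geometry. Wiberg bond orders were computed with GFN2-xTB. The forming carbon-carbon bond shows C6-C9 measuring 1.86 Å at the transition state. The forecast of 1.95 Å for C6-C9 was 0.09 Å too long. The same bond has a C6-C9 separation of 1.57 Å at the product end of the path. The saddle point carries a C6-C9 bond order of 0.52 at the saddle. Around C5 the optimised structure has a C5-C9 bond order of 1.28 and an N7-C5 bond order of 1.47. The carbon-oxygen bonds show an O3-C6 bond order of 1.33 and an O10-C8 bond order of 1.28. Around the proton stand an O3-H10 bond order of 0.22 and an H10-O10 bond order of 0.60. The new hydroxyl bond has O3-H10 at 1.39 Å at the saddle and an O3-H10 distance of 0.99 Å in the path's last minimum. The acid's oxygen-hydrogen bond has H10-O10 at 0.98 Å at the start of the path and an H10-O10 distance of 1.07 Å at the transition state. The guess of 1.22 Å for H10-O10 came out 0.15 Å too long. The expectation that the proton would lie closer to O3 did not hold, as it is still closer to O10 at the saddle. The potential approximates ωB97M-V/def2-TZVPD. To match DFT on like steps, the energy of the saddle point was lowered by three tenths of a kcal/mol.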